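`[CH:1]#[N+:5][O-:8].C=CC(=O)[CH:6]=[CH2:7]>>C=CC(=O)[C@@H:6]1[CH:1]=[N:5][O:8][CH2:7]1`

`Cl[C:1]#[N+:5][O-:8].C=CC(=O)[CH:6]=[CH2:7]>>C=CC(=O)[C@H:6]1[C:1](Cl)=[N:5][O:8][CH2:7]1`

As drawn, from left to right, either reaction is a 1,3-dipolar cycloaddition of a nitrile oxide to an alkene.

The single change between the two structures stands on C1: the hydrogen member carries a hydrogen atom there, the chloro member a chlorine atom. C1 is the carbon end of the nitrile oxide, a chain of three atoms, C1, N5 and O8, with a triple bond between C1 and N5, a positive charge on N5 and a negative charge on O8. The partner in both members is the same molecule, divinyl ketone: a carbonyl group with a vinyl group on each side. One vinyl group reacts, the double bond C6-C7, where C6 is attached to the carbonyl carbon and C7 is the methylene end. In both members two bonds form, C1-C6 and O8-C7. C1-N5 drops to a double bond, and C6-C7 drops to a single bond. No bond breaks as drawn. The changed group sits directly on C1, an atom that gains a bond. Each product has a five-membered ring of C6, C1, N5, O8 and C7, with the hydrogen or chlorine still on C1. The carbonyl group and the second vinyl group stay untouched on C6.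

For either member a barrier is the height above the separated molecules; which barrier is the lower is said only for gaps over 1.0 kcal/mol; both media are asked on one set of geometries, optimised in the gas phase; the kind of energy and the level stay the same throughout: electronic energy, at B3LYP-D3(BJ)/def2-SVP.

The barriers in the gas phase are 8.6 kcal/mol for the hydrogen member and 2.4 kcal/mol for the chloro member, a gap of 6.2 kcal/mol with the chloro member as the lower.

In a conductor-like polarizable continuum model of toluene the barrier is 9.4 kcal/mol for the hydrogen member and 3.3 kcal/mol for the chloro member: the chloro member has the lower one, by 6.1 kcal/mol.

Between the gas phase and the conductor-like model of toluene the two barriers move by +0.8 kcal/mol (the hydrogen member) and +0.9 kcal/mol (the chloro member); with its sign, as the chloro member's barrier less the hydrogen member's, the gap reads -6.2 kcal/mol and then -6.1 kcal/mol: a move of 0.1 kcal/mol.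

Across 781 counted pairs of 884 reactions in this class, the median size of a barrier's move is 0.9 kcal/mol, that of a gap's move 0.2 kcal/mol; 0.4 kcal/mol or less holds for eight of ten gaps; the order that is called in the gas phase, in 445 pairs, stands in the conductor-like model of toluene in 420, is turned round in none and is too close to call in 25; this pair is among those counted.

With a further pair of the class in view, the gap in the gas phase carries over to the conductor-like model of toluene as it is, within 0.4 kcal/mol in eight cases of ten; a single barrier is another matter: its median move, 0.9 kcal/mol, is at least twice the gap's, 0.2 kcal/mol; none of these numbers says how accurate the continuum model is.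

This pair's own move of the gap, 0.1 kcal/mol, lies within the 0.4 kcal/mol of eight in ten; the chloro member has the lower barrier in the gas phase and in the conductor-like model of toluene alike: the order holds.

How often such an estimate holds was counted on some computed cases of the class; for further cases it may hold less often.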